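`N#CC[C:3](CC#N)=[S+:4][O-:7].FC(F)(F)C[C:8]#[CH:6]>>N#CC[C:3]1(CC#N)[S:4][O:7][CH:6]=[C:8]1CC(F)(F)F`

`N#CC[C:3](CC#N)=[S+:4][O-:7].c1coc(C[C:8]#[CH:6])n1>>N#CC[C:3]1(CC#N)[S:4][O:7][CH:6]=[C:8]1Cc1ncco1`

The pair shown is made of two reactions of a single class: from left to right as drawn, a 1,3-dipolar cycloaddition of a sulfine (a thiocarbonyl oxide) to an alkyne each time.

The sulfine is the same molecule in the trifluoromethyl member and the oxazol-2-yl member: C3, bearing two cyanomethyl groups, is double-bonded to S4, and S4 is bonded to O7, with a formal positive charge on S4 and a formal negative charge on O7. The other molecule on the left-hand side of each reaction is a terminal alkyne with the triple bond C8-C6; C6 carries a hydrogen atom and C8 carries a methylene carbon. The right-hand side of each reaction is one molecule, built on a five-membered ring that runs through C3, S4, O7, C6 and C8. Two bonds are new there: C3-C8 and O7-C6. C3-S4 drops to a single bond, C8-C6 is a double bond on the right-hand side, and the formal charges on S4 and O7 are gone. The changed group hangs on the methylene carbon. In the trifluoromethyl member that carbon carries a trifluoromethyl group. In the oxazol-2-yl member it carries an oxazol-2-yl group, a five-membered ring of three carbons, one nitrogen and one oxygen, bound through the ring carbon between nitrogen and oxygen. On each side of each reaction the methylene carbon separates the changed group from C8.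

The four numbers rest on the structures optimised in the gas phase; one definition serves both members: right-hand side less left-hand side, taken between the separate, relaxed molecules of the two sides; which member has the lower, that is the more negative, reaction energy is said only for differences above 1.0 kcal/mol; the reaction energies compared are electronic ones, from the single level B3LYP-D3(BJ)/def2-SVP.

Taken in the gas phase, the reaction energy is -66.3 kcal/mol in the trifluoromethyl member's case and -68.1 kcal/mol in the oxazol-2-yl member's; the difference comes to 1.8 kcal/mol, and the lower value belongs to the oxazol-2-yl member.

In a conductor-like polarizable continuum model of acetonitrile the reaction energy of the trifluoromethyl member is -60.6 kcal/mol and that of the oxazol-2-yl member -63.0 kcal/mol: the oxazol-2-yl member is lower in reaction energy by 2.4 kcal/mol.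

On paper, the oxazol-2-yl member's reaction forwards and the trifluoromethyl member's backwards add up to an exchange, whose energy is the oxazol-2-yl member's reaction energy less the trifluoromethyl member's.

On going from the gas phase to the conductor-like model of acetonitrile the reaction energy of the trifluoromethyl member shifts by +5.7 kcal/mol, the one of the oxazol-2-yl member by +5.1 kcal/mol; with its sign, the difference is -1.8 kcal/mol before and -2.4 kcal/mol after the change, 0.6 kcal/mol apart.

The count for this class covers 566 pairs built from 461 reactions: a pair's difference changes by a median of 0.5 kcal/mol, against 4.7 kcal/mol for a reaction energy alone, both as sizes; in eight pairs out of ten the change is 1.0 kcal/mol or less; a lower member can be named in the gas phase in 435 pairs: in the conductor-like model of acetonitrile the same member is lower in 411, the other in 1, and the call is too close in 23; that count includes this pair.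

On a further pair from this class, estimate the difference in the conductor-like model of acetonitrile by the one in the gas phase; eight times out of ten the two lie within 1.0 kcal/mol; in 411 of the 435 ranked pairs the lower member stays the same; for a single reaction energy the median shift is 4.7 kcal/mol, two times the difference's 0.5 kcal/mol or more; whether the continuum model is right in itself, these counts do not say.

In this pair the difference changes by 0.6 kcal/mol, within the rule's 1.0 kcal/mol; the oxazol-2-yl member stays the lower member, in the gas phase and in the conductor-like model of acetonitrile.

How often such an estimate holds was counted on some computed cases of the class; for further cases it may hold less often.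

A basis as small as def2-SVP describes oxidised sulfur poorly. The gas-phase reaction energies are better taken from ωB97M-V/def2-TZVP, which on the same geometries gives -53.5 kcal/mol for the trifluoromethyl member and -56.0 kcal/mol for the oxazol-2-yl member.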